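The forecaster could see the two reactants, `C[CH3:5]` and `[H]/[N:9]=[C:8](\N)[N:3]=[C:4](N)N`, the single product `C[CH2:5][C:4](N)(N)[N:3]=[C:8](N)[NH2:9]`, the list of bonds that change, and the name of the method. It could see no energy, no distance and no bond order. The drawn structures themselves say this. C5 is a methyl carbon of the two-carbon alkane and bears H5. C4 is doubly bonded to N3 and carries two amino groups. N3 is singly bonded to C8, and C8 is doubly bonded to N9, which bears one hydrogen in the reactant. Between reactants and product, C5-C4 forms, N9-H5 forms and C5-H5 breaks. In the drawing, C4-N3 drops to a single bond, C8-N3 rises to a double bond, and C8-N9 drops to a single bond. The six reacting atoms C5, H5, N9, C8, N3 and C4 make up a ring at the transition state.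

The forecaster reasoned that the carbon-hydrogen bond of the alkane is strong and unpolarised, and it reasoned that nothing on C5 would support radical or ionic character as this bond lengthens. The forecaster argued that the two amino groups on C4 push electron density into the imine, so that this carbon should be a poor electrophile. It reasoned that turning a planar, conjugated carbon into a tetrahedral one would cost energy, and that the conjugation of the nitrogen-carbon chain would be interrupted. The forecaster judged the transfer of hydrogen to nitrogen to be the easiest part, but it thought that this could not make up for the rest. From these points a very high barrier was expected. The forecaster pictured a transition state close to the product in appearance, and it expected the carbon-hydrogen bond to be much stretched there. The new carbon-carbon contact was expected to be considerably shortened, though it should remain clearly above a single-bond length.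

The geometry comes next. The saddle point shows 2.45 Å for C5-C4 and 1.12 Å for N9-H5 and 1.69 Å for C5-H5 at the transition state. On what the further numbers mean: the bond orders are of Wiberg's kind, in the IAO basis and the charges are IAO charges, at B3LYP-D3(BJ)/def2-SVP on the data set's geometries. On the share of change reached by each of the three bonds: C5-H5 stands at 76% of its change in bond order at the transition state, N9-H5 stands at 72% of its change in bond order, and C5-C4 stands at 34% of its change in bond order. Over all three, on average the three forming and breaking bonds stand at 61% of their change in bond order. The calculation also gives a synchronicity of 0.78 at the transition state. The charges at the two carbon atoms that join are -0.52 e on C5 at the transition state and 0.37 e on C4.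

The question of height needs a convention: the level is B3LYP-D3/TZVP in the gas phase and the energies are given in electronic energy, unless something else is named; a barrier is counted from the separate reactants, each as the data set optimised it on its own. The saddle point and the energies, at B3LYP-D3/TZVP, come from the RGD1 data set, which assigned the saddle point to this reaction with a trained classifier and reports no path followed from it at a DFT level; ours, on the data set's geometries, are the bond orders and charges, at B3LYP-D3(BJ)/def2-SVP. The calculation gives a 49.7 kcal/mol barrier in electronic energy at B3LYP-D3/TZVP in the gas phase (above the separate reactants, each as the data set optimised it on its own). Between the two sides it gives a 2.3 kcal/mol reaction energy in electronic energy at B3LYP-D3/TZVP in the gas phase (between the molecules of the two sides, each as the data set optimised it on its own). For the back reaction it gives a reverse barrier of 47.4 kcal/mol in electronic energy at B3LYP-D3/TZVP in the gas phase (above the product as the data set optimised it on its own).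

The verdicts are taken item by item. On the barrier: the blind forecast of 62.0 kcal/mol for the barrier in electronic energy at B3LYP-D3/TZVP in the gas phase (above the separate reactants, each as the data set optimised it on its own) lies 12.3 kcal/mol over the calculated value. On the position of the saddle point: the blind forecast that the transition state would be late holds: the saddle point is late. On the forming carbon-carbon bond: the blind forecast of 2.15 Å for C5-C4 at the transition state is 0.30 Å shorter than the calculated value. On the breaking carbon-hydrogen bond: the forecast of 1.45 Å for C5-H5 is 0.24 Å shorter than the calculated value.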